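Methyl member: `O=C/[CH:9]=[CH:5]/Cl.C[C:4](=[O:10])[O:2][OH:7]>>O=C[C@H:9]1[C@H:5](Cl)[O:7]1.C[C:4]([OH:10])=[O:2]`

Trifluoromethyl member: `O=C/[CH:9]=[CH:5]/Cl.FC(F)(F)[C:4](=[O:10])[O:2][OH:7]>>O=C[C@H:9]1[C@H:5](Cl)[O:7]1.FC(F)(F)[C:4]([OH:10])=[O:2]`

The pair shown is made of two reactions of a single class: from left to right as drawn, an epoxidation of an alkene by a peracid (the Prilezhaev reaction) each time.

Single change between the two structures: the methyl group on C4 of the methyl member is a trifluoromethyl group on C4 of the trifluoromethyl member. Everything else in the drawing is the same for both, so I write it once. Left-hand side of each: two molecules. One is the aldehyde with a double bond C9-C5, the aldehyde group on C9 and chlorine on C5. The other is the peracid: C4 carries a double bond to O10 and a single bond to O2, O2 is bonded to O7, and O7 carries H7. Right-hand side of each: again two molecules, an epoxide with the ring C9, C5, O7, and a carboxylic acid in which C4 carries O2 and O10, with the former H7 now on O10. Three bonds are new: C9-O7, C5-O7 and H7-O10. Two are gone: O7-H7 and O7-O2. C9-C5 drops to a single bond, C4-O10 drops to a single bond, and O2-C4 rises to a double bond. The changed group sits on C4 on both sides: on an atom whose bonds change, in the peracid and in the carboxylic acid. From C9 and C5 it is further off, and on the right-hand side it stands in the acid, a separate molecule from the epoxide.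

Neither the kind of energy nor the medium changes: each number is an electronic reaction energy in the gas phase; lower means further towards the negative; at 1.0 kcal/mol or less apart, two reaction energies are too close to call; right-hand side less left-hand side, taken between the separate, relaxed molecules of the two sides: that is either member's reaction energy; reactants and products keep the structures optimised at B3LYP-D3(BJ)/def2-SVP, at whichever level their energy is computed.

The methyl member has a reaction energy of -43.6 kcal/mol at B3LYP-D3(BJ)/def2-SVP, the trifluoromethyl member one of -47.1 kcal/mol: the trifluoromethyl member is lower in reaction energy by 3.5 kcal/mol.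

For the reaction energy at B3LYP-D3(BJ)/def2-TZVP the calculation returns -41.0 kcal/mol for the methyl member and -44.4 kcal/mol for the trifluoromethyl member; the difference comes to 3.4 kcal/mol, and the lower value belongs to the trifluoromethyl member.

The trifluoromethyl member's reaction energy less the methyl member's equals the energy of an exchange on paper, in which the trifluoromethyl member's reaction runs forwards and the methyl member's backwards.

The methyl member's reaction energy shifts by +2.6 kcal/mol between B3LYP-D3(BJ)/def2-SVP and B3LYP-D3(BJ)/def2-TZVP; the trifluoromethyl member's shifts by +2.7 kcal/mol; that takes the difference from -3.5 kcal/mol to -3.4 kcal/mol: a change of 0.1 kcal/mol.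

For 570 pairs from 412 reactions of the class, signs aside, the median is 2.9 kcal/mol for a reaction energy's shift and 0.2 kcal/mol for a difference's change, and 0.5 kcal/mol bounds the change in eight pairs out of ten; a lower member is named at B3LYP-D3(BJ)/def2-SVP in 314 pairs; at B3LYP-D3(BJ)/def2-TZVP that member stays lower in 302, gives way in none, and the call is too close in 12; this pair is part of that count.

If the pair is a new one of this class, estimate the difference at B3LYP-D3(BJ)/def2-TZVP by the one at B3LYP-D3(BJ)/def2-SVP; eight times out of ten the two lie within 0.5 kcal/mol; in 302 of the 314 ranked pairs the lower member stays the same; one reaction energy alone shifts by 2.9 kcal/mol in the median, at least double the 0.2 kcal/mol of a difference; whether either level is right in itself, these counts do not say.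

Carried over unchanged, this pair's difference would be off by 0.1 kcal/mol, within the 0.5 kcal/mol allowed; at B3LYP-D3(BJ)/def2-SVP as at B3LYP-D3(BJ)/def2-TZVP, the lower reaction energy belongs to the trifluoromethyl member.

How often such an estimate holds was counted on some computed cases of the class; for further cases it may hold less often.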